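How much of the new bond to oxygen and how much of the old bond to bromine stand at the transition state, and what does that arrangement cost?

Let us put the step on the board: `C1Cc2c(c(n[c:4](c2C(C)=O)[O-:7])CCCC)C[C@@H]1c1ccncc1.C=C[CH2:9][Br:2]>>[CH2:9](C=C)[O:7][c:4]1c(C(C)=O)c2CC[C@@H](c3ccncc3)Cc2c(n1)CCCC.[Br-:2]`.

As drawn, the step is a substitution of halide by an aryloxide.

We read the left side atom by atom. O7 carries the formal negative charge and sits on C4, a carbon of a pyridine ring. One neighbour of C4 is the ring nitrogen; the other bears an acetyl group. The same ring also carries a butyl group and is fused to a six-membered carbocycle with a pyridyl substituent. On the other partner, C9 is a methylene carbon holding Br2 on one side and a vinyl group on the other. Between the two drawings, O7-C9 forms and C9-Br2 breaks.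

What do we ask of the saddle point? Three atoms are involved, O7, C9 and Br2: what angle do they make? The transition state has an angle O7-C9-Br2 of 167° in the transition structure. How long are the two reacting bonds in that picture? We find lengths of 2.09 Å for O7-C9 and 2.45 Å for C9-Br2 in the transition state. Beside them we write C9-Br2 measuring 1.98 Å at the path's reactant end and O7-C9 measuring 1.45 Å at the product end of the path.

A word on terms: bond orders (Wiberg) and charges stem from GFN2-xTB. How much bonding do these two contacts have in the saddle-point picture? We read a bond order of 0.28 for O7-C9 at the saddle point and a bond order of 0.49 for C9-Br2. The link from the ring to the oxygen comes out with a bond order of 1.41 for C4-O7.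

Which partner gives electrons, and which receives them? Here the substrate has given up charge at the saddle point, and the allyl bromide has taken up charge at the transition state.

That leaves the cost. The source of both geometries and energies is a neural network potential named OrbMol v2. As for the energy, energies are gas-phase electronic energy, measured from the complex of both partners, save where noted. The calculation gives this step a 13.1 kcal/mol barrier. The path was followed from a single starting conformer. The potential mimics ωB97M-V with def2-TZVPD.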